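Bonds to make and break, read off the labels in `CC(C)(C)[C@@H:8]1[CH2:1][c:3]2[cH:7][cH:2][cH:11][cH:10][c:5]21>>CC(C)(C)/[CH:8]=[c:5]1/[c:3](=[CH2:1])[cH:7][cH:2][cH:11][cH:10]1`: C8-C1 breaks, and every other change is a change of order. The step drawn here, read from left to right, is an electrocyclic ring opening of a cyclobutene. Reactant and product hold the same atoms, one neutral molecule on each side, with no formal charge anywhere. The reactant is a benzene ring of C3, C7, C2, C11, C10 and C5, fused along C3-C5 to a four-membered ring of C8, C1, C3 and C5. C1 is a methylene carbon with two hydrogens, bonded to C3 and to C8. C8 is the one stereocentre: it bears one hydrogen and a tert-butyl group, and its ring bonds go to C1 and C5. C7, C2, C11 and C10 each bear one hydrogen, and the benzene ring has no other substituent. So C3 and C5 carry the two ends of the four-membered ring, C1 on C3 and C8 on C5, and C8-C1 is the ring bond opposite C3-C5. Now the order changes. C8-C5 rises to a double bond, and C3-C1 rises to a double bond too. Inside the six-membered ring, C3-C5, C3-C7, C2-C11 and C10-C5 each drop to a single bond, while C7-C2 and C11-C10 each rise to a double bond. The product has the six-membered ring alone, and C8 is a stereocentre no more. New in it are two exocyclic double bonds on the neighbouring ring atoms C3 and C5, a methylene end at C1, and at C8 one hydrogen and the tert-butyl group, drawn trans to C3 across C8-C5. B3LYP-D3(BJ)/def2-SVP for energies, geometries and harmonic frequencies alike, an ideal gas at 298.15 K and 1 atm; in this class one molecule passes through the saddle point, and barriers count from the reactant at its lowest located minimum. From electronic to Gibbs free energy a barrier adds three changes: zero-point energy, thermal enthalpy, and entropy times minus the temperature. 40.3 kcal/mol in electronic energy, 37.8 kcal/mol in free energy: a correction of -2.5 kcal/mol. One molecule keeps its translation and nearly all its rotation: the entropy term alone comes to -0.3 kcal/mol. In the 208 reactions counted for this class the median correction is -1.8 kcal/mol, four in five from -2.5 kcal/mol to -1.3 kcal/mol; here it lies at the lower end of that range. A margin of 0.7 kcal/mol around the electronic barrier less 1.8 kcal/mol took in at least four in five of these reactions: keep it for a further reaction. Here: 40.3 kcal/mol less 1.8 kcal/mol leaves 38.5 kcal/mol, against 37.8 kcal/mol computed: 0.7 kcal/mol apart, inside the margin.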